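Look at `[C-:5]#[N+:6][c:1]1cccc(-c2ccc(C#N)cc2)c1`, and begin with what is drawn. Two benzene rings are joined by a single bond. One ring carries a cyano group para to that link, and it stays as drawn throughout. The other ring holds C1 meta to the link, and C1 is bonded to N6. N6 carries a formal plus charge and is triply bonded to the terminal atom C5, which carries a formal minus charge.

Now you turn to `N#Cc1ccc(-c2ccc[c:1]([C:5]#[N:6])c2)cc1`. What has changed? C1 now holds C5, and N6 has become the terminal atom. C1-C5 forms and C1-N6 breaks, while C5 and N6 stay triply bonded to each other. The group has turned end for end on its ring carbon. As drawn, from left to right, this step is a rearrangement of an isocyanide to a nitrile.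

What is open? How high is the barrier between these two structures? From which point do you count it? And what becomes of the number when you keep the geometries and change the level?

The level is ωB97M-V/def2-TZVP//B3LYP-D3(BJ)/def2-SVP in the gas phase and the energies are given in electronic energy, unless something else is named; a barrier is counted from the reactant at its lowest located minimum.

How high, then? For this step the calculation finds a barrier of 37.1 kcal/mol in electronic energy above the reactant at its lowest located minimum at ωB97M-V/def2-TZVP//B3LYP-D3(BJ)/def2-SVP in the gas phase.

From where is that counted? One molecule reacts here, so you have no pair of partners to separate and no complex to consider. The path itself, though, ends in a minimum on the reactant side, and that minimum is a starting point of its own. Counted from there, the same saddle point has a barrier of 37.2 kcal/mol in electronic energy above the minimum at the reactant end of the path at ωB97M-V/def2-TZVP//B3LYP-D3(BJ)/def2-SVP in the gas phase.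

Now keep the geometries and change the level: what do you get? The barrier in electronic energy above the reactant at its lowest located minimum in the gas phase, always with the saddle point and the minima on both sides as optimised at B3LYP-D3(BJ)/def2-SVP, comes to 42.2 kcal/mol at B3LYP-D3(BJ)/def2-SVP, 37.4 kcal/mol at M06-2X/6-311+G(d,p), 37.9 kcal/mol at PBE0-D3(BJ)/def2-TZVP, 42.2 kcal/mol at ωB97X-D/def2-SVP and 37.1 kcal/mol at ωB97M-V/def2-TZVP.

What does each switch do, measured against the level of the geometry? Take them one at a time. Going from B3LYP-D3(BJ)/def2-SVP to M06-2X/6-311+G(d,p)//B3LYP-D3(BJ)/def2-SVP, in electronic energy in the gas phase, lowers the barrier, counted from the reactant at its lowest located minimum, by 4.8 kcal/mol. Next, going from B3LYP-D3(BJ)/def2-SVP to PBE0-D3(BJ)/def2-TZVP//B3LYP-D3(BJ)/def2-SVP, in electronic energy in the gas phase, lowers the barrier, counted from the reactant at its lowest located minimum, by 4.3 kcal/mol. And finally, going from B3LYP-D3(BJ)/def2-SVP to ωB97X-D/def2-SVP//B3LYP-D3(BJ)/def2-SVP, in electronic energy in the gas phase, moves the barrier, counted from the reactant at its lowest located minimum, by 0.0 kcal/mol, which counts as about the same.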